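Start at the reactant end of the path, before any bond has started to change. The step as drawn is `COC(=O)[C:4]1=[C:1](c2ccccc2)[CH2:8][O:5][C:2](=O)[CH2:3]1>>COC(=O)[C:4]([C:1](c1ccccc1)=[CH2:8])=[CH2:3].O=[C:2]=[O:5]`. The step drawn here, read from left to right, is a retro-hetero-Diels-Alder loss of carbon dioxide from a 3,6-dihydro-2-pyranone to a diene.

What is the starting molecule? It is `COC(=O)[C:4]1=[C:1](c2ccccc2)[CH2:8][O:5][C:2](=O)[CH2:3]1`, a single ring of six atoms, which run C4, C1, C8, O5, C2, C3 and back to C4. The ring holds one carbon-carbon double bond, C4-C1, and one ring oxygen, O5, which is joined to C8 and to the carbonyl carbon C2.

What sits on the reacting atoms? C4 bears the methyl ester group and C1 bears a phenyl ring. C8 and C3 are both methylene carbons, each with two hydrogens and nothing else outside the ring. C8 stands next to the phenyl-bearing C1, and C3 stands next to the ester-bearing C4. C2 carries its carbonyl oxygen, which stays on it through the whole step.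

Which bonds break? Two do: C3-C2 and C8-O5. Both lie in the ring, and between them they free C2 and O5 as one unit. The drawing has no bond forming between atoms that were apart.

What becomes of the bonds that remain? C3-C4 rises to a double bond, C1-C8 rises to a double bond, and O5-C2 rises to a double bond. C4-C1 drops to a single bond. Each atom of the original carbon-carbon double bond thus ends in a double bond to its methylene neighbour.

Does any hydrogen change its place? None does: C3 and C8 each carry the same two hydrogens at both ends of the step.

What stands at the product end? There are two molecules, the diene `[CH2:3]=[C:4]([C:1](=[CH2:8])c1ccccc1)C(=O)OC` and carbon dioxide `O=[C:2]=[O:5]`. The diene is the open chain C3, C4, C1, C8, with C3 and C8 as its methylene ends. In carbon dioxide, C2 holds O5 and the former carbonyl oxygen. The ester group stays on C4 and the phenyl ring stays on C1.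

Energies are electronic, at B3LYP-D3(BJ)/def2-SVP in the gas phase, counted from the minimum at the reactant end of the path; how far a bond has come means the share made of its change in Wiberg bond order between the path's two ends. The step has a barrier of 43.8 kcal/mol and a reaction energy of -2.6 kcal/mol. The saddle point has C3-C2 at 1.79 Å (bond order 0.59) and C8-O5 at 2.17 Å (bond order 0.29). There the two breaking bonds have come 54% of their way on the mean; in its class, 409 steps computed alike, the median is 53% and eight of ten lie between 50% and 56%: this step lies inside that span. Cut in two at their median reaction energy, -0.4 kcal/mol, these steps stand so: the half with the lower reaction energies has its saddle points at a median of 53%, the other half at 54%: within a point of each other: in this class the two halves do not part; this step is of the half with the lower reaction energies. Beside two other classes computed alike, from the most downhill on, each with its median reaction energy and the median of how far the bonds have come at its saddle points: a retro-Diels-Alder loss of dinitrogen from a 3,6-dihydropyridazine to a diene, 274 steps: -31.5 kcal/mol, 38%; a transfer of two hydrogens from formic acid to an imine, drawn as one step, 37 steps: -17.3 kcal/mol, 50%; this step's class, 409 steps: -0.4 kcal/mol, 53%. Over the steps of this step's class the bond in C3-C2's place is the further along at the saddle point in 0 of every 100, the one in C8-O5's place in 100; in 0 the two are level or no call can be made; in this step C8-O5 is the further along. In this step's class the bonds have come within 3 points of the class's median in eight of ten or more of the steps: so much to allow for on a next step of the class.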